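The question: how does the step `[Cl:2][C:9][Cl:8].CC(C)(c1ccccc1)[C:6]#[CH:3]>>CC(C)(c1ccccc1)[C:6]1=[CH:3][C@:9]1([Cl:2])[Cl:8]` run, which bonds change, how high is its barrier and where does its transition state lie?

C9 carries two chlorine atoms, Cl2 and Cl8. C3 bears only a hydrogen. C6 bears a quaternary carbon, which holds two methyl groups and a phenyl ring. C3 and C6 are joined by a triple bond on the left and by a double bond on the right. Two bonds form, C9-C3 and C9-C6, so C3, C6 and C9 are linked in one ring. As drawn, from left to right, this step is an addition of a singlet carbene to an alkyne (a cyclopropene forms).

From the structures one would expect C9 to accept density from the pi bond of C3-C6 and both new bonds to close in one stage, through one transition state with no intermediate. The forecaster reasoned that the large group on C6 would push C9 away and that positive charge would be better placed on C6. It concluded that C9-C3 would change before C9-C6. The forecaster argued that two sigma bonds in place of one pi bond would release much energy and that the transition state would therefore be early. The forecaster assumed that an alkyne would be less nucleophilic than an alkene and that the step would therefore keep a barrier above the complex of the partners.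

In what follows, barriers are counted from the complex of the two partners; unless something else is named they are given in electronic energy, in the gas phase, at B3LYP-D3(BJ)/def2-SVP. For the bonds, the charges are IAO charges and the bond orders are of Wiberg's kind, in the IAO basis.

The atoms to watch are C9, C3 and C6: 2% into the stretch of the path in which the bonds change, the electronic energy at B3LYP-D3(BJ)/def2-SVP in the gas phase stands at 1.5 kcal/mol above the complex of the two partners; C9-C3 is 2.92 Å long (bond order 0.07), C9-C6 is 2.67 Å long (0.06).

Where does the transition state lie? The transition state lies at 35% of the stretch of the path in which the bonds change. The blind forecast that the transition state would be early holds: judged by how far the bond changes have come at the transition state, 25% on average (under 40% early, over 60% late), the transition state is early; the per cent of the stretch says where it lies on the way, which is another measure.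

How high does the barrier stand? The calculation yields a barrier in electronic energy above the complex of the two partners at ωB97M-V/def2-TZVP//B3LYP-D3(BJ)/def2-SVP in the gas phase that comes to 6.8 kcal/mol. Beside it stands a barrier in electronic energy above the complex of the two partners at B3LYP-D3(BJ)/def2-SVP in the gas phase that comes to 3.4 kcal/mol. The blind forecast of 7.0 kcal/mol for the barrier in electronic energy above the complex of the two partners at B3LYP-D3(BJ)/def2-SVP in the gas phase was 3.6 kcal/mol too high.

Do C9-C3 and C9-C6 change together or one after the other? C9-C3 reaches half of its change at 53% of the stretch of the path in which the bonds change, and C9-C6 reaches half of its change at 48% of that stretch. The blind forecast that C9-C3 would change before C9-C6 along the path stays open: the calculation does not settle it. As to the shape of the path, the forecast that the path would run in one stage holds: along the path the bonds change in one stage.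

Now to C9 and its neighbours C3 and C6 again: 99% into the stretch of the path in which the bonds change, the electronic energy at B3LYP-D3(BJ)/def2-SVP in the gas phase stands at 50.5 kcal/mol below the complex of the two partners; C9-C3 is 1.67 Å long (bond order 0.92), C9-C6 is 1.45 Å long (1.01).

At 99% of that stretch the path is not yet at its end: the energy there lies 17.3 kcal/mol above the minimum at the product end of the path. The step comes with a -67.8 kcal/mol reaction energy in electronic energy between the minima at the two ends of the path at B3LYP-D3(BJ)/def2-SVP in the gas phase.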